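`FC(F)[C@H:1]1[CH:2]=[CH:3][O:9]1`

Student: How high is the barrier for opening this four-membered ring, and how far does that number differ from level to level?

Tutor: Begin with the bonds that have to change, O9-C1, O9-C3, C2-C1 and C3-C2, in this reaction: `FC(F)[C@H:1]1[CH:2]=[CH:3][O:9]1>>FC(F)/[CH:1]=[CH:2]/[CH:3]=[O:9]`. Reading the two sides, O9-C1 breaks and the ring of C1, C2, C3 and O9 opens. O9-C3 rises to a double bond, C2-C1 rises to a double bond, and C3-C2 drops to a single bond. No new bond appears between atoms that were unconnected. The difluoromethyl group stands on C1 on both sides, and C1, a stereocentre in the reactant, is one no longer in the drawn product. C3 and O9 end up as the carbonyl group at the far end of an open chain.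

As drawn, from left to right, this step is a four-electron ring opening of a 2H-oxete.

The saddle point and the minima on both sides were optimised at B3LYP-D3(BJ)/def2-SVP in the gas phase, and every other level below is a single point on those same structures. So two things are open. How high does the saddle point stand above the reactant? And what does each level give for that barrier and for the reaction energy?

We need a convention for counting: energies are given in electronic energy at B3LYP-D3(BJ)/def2-SVP in the gas phase, unless something else is named, and a barrier is counted from the reactant at its lowest located minimum.

For the ring opening, the calculation gives a 28.0 kcal/mol barrier in electronic energy above the reactant at its lowest located minimum at B3LYP-D3(BJ)/def2-SVP in the gas phase. The whole step carries a -27.0 kcal/mol reaction energy in electronic energy between the separate, relaxed molecules of the two sides at B3LYP-D3(BJ)/def2-SVP in the gas phase.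

Now keep the structures and change the level, taking one name at a time. Next comes M06-2X/6-31G(d). On those structures the ring opening has a 34.6 kcal/mol barrier in electronic energy above the reactant at its lowest located minimum at M06-2X/6-31G(d)//B3LYP-D3(BJ)/def2-SVP in the gas phase. For the whole step there is a -22.3 kcal/mol reaction energy in electronic energy between the separate, relaxed molecules of the two sides at M06-2X/6-31G(d)//B3LYP-D3(BJ)/def2-SVP in the gas phase. Set against the geometry's own level, going from B3LYP-D3(BJ)/def2-SVP to M06-2X/6-31G(d)//B3LYP-D3(BJ)/def2-SVP, in electronic energy in the gas phase, raises the barrier, counted from the reactant at its lowest located minimum, by 6.6 kcal/mol.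

Two levels remain, and their names carry the same functional with two different basis sets. Take ωB97X-D/6-311+G(d,p) to begin with. The saddle point now stands at a 31.0 kcal/mol barrier in electronic energy above the reactant at its lowest located minimum at ωB97X-D/6-311+G(d,p)//B3LYP-D3(BJ)/def2-SVP in the gas phase. The whole step comes out with a -24.8 kcal/mol reaction energy in electronic energy between the separate, relaxed molecules of the two sides at ωB97X-D/6-311+G(d,p)//B3LYP-D3(BJ)/def2-SVP in the gas phase. Against the starting level, going from B3LYP-D3(BJ)/def2-SVP to ωB97X-D/6-311+G(d,p)//B3LYP-D3(BJ)/def2-SVP, in electronic energy in the gas phase, raises the barrier, counted from the reactant at its lowest located minimum, by 3.0 kcal/mol.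

One level remains. The calculation assigns the ring opening a 31.3 kcal/mol barrier in electronic energy above the reactant at its lowest located minimum at ωB97X-D/def2-TZVP//B3LYP-D3(BJ)/def2-SVP in the gas phase. The whole step has a -24.2 kcal/mol reaction energy in electronic energy between the separate, relaxed molecules of the two sides at ωB97X-D/def2-TZVP//B3LYP-D3(BJ)/def2-SVP in the gas phase. Set beside the starting level once again, going from B3LYP-D3(BJ)/def2-SVP to ωB97X-D/def2-TZVP//B3LYP-D3(BJ)/def2-SVP, in electronic energy in the gas phase, raises the barrier, counted from the reactant at its lowest located minimum, by 3.3 kcal/mol.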